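Two bonds have to be made in `c1ccc([N+:7](=[CH2:6])[O-:2])cc1.NC(=O)[CH:9]=[CH2:4]>>NC(=O)[C@H:9]1[O:2][N:7](c2ccccc2)[CH2:6][CH2:4]1`: C6-C4 and O2-C9. Nothing has to be broken outright. C6-N7 drops to a single bond. C4-C9 drops to a single bond. N7-O2 is drawn single on both sides, so I leave it alone when I read the drawing.

Now look at what each partner brings. The nitrone has a methylene carbon, C6, double-bonded to N7, and N7 also carries a phenyl ring and the oxygen O2. As drawn, N7 has a formal plus charge and O2 a formal minus charge. So C6, N7 and O2 make a chain of three atoms with a reactive end at each side. In the acrylamide, C4 is the methylene end of the alkene and C9 is the carbon that carries the amide group.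

Join the two ends of that chain to the two alkene carbons and a ring closes. The pairing drawn here is C6 with C4 and O2 with C9. The product ring has five members, in the order O2, N7, C6, C4, C9, with the phenyl ring on N7 and the amide group on C9. The formal charges on N7 and O2 are gone in the product, and C9 is its one stereocentre as drawn. The phenyl ring and the amide group take part in none of the bond changes.

At the saddle point the reacting atoms O2, N7, C6, C4 and C9 form a ring of five atoms, and the approach is endo with the acrylamide s-cis. What does it cost to reach that saddle point?

No structure was relaxed in a solvent: each number there rests on single points at the gas-phase geometries and is set against the gas phase; energies are electronic, at B3LYP-D3(BJ)/def2-SVP, the barrier counted from the complex of the two partners; 0.5 kcal/mol or less counts as about the same. In the calculation the step has a barrier of 10.9 kcal/mol in the gas phase. In the conductor-like model acetonitrile lowers the barrier by 0.2 kcal/mol and toluene lowers it by 0.1 kcal/mol: both count as about the same as in the gas phase. In SMD acetonitrile lowers the barrier by 0.7 kcal/mol and toluene raises it by 0.3 kcal/mol: the second counts as about the same as in the gas phase. For each solvent the two continuum models, the conductor-like one and SMD, give barriers within 0.5 kcal/mol of each other. Charges are IAO charges. The labelled atoms are O2, N7 and C6 of the nitrone and C4 and C9 of the acrylamide; at them C6-C4 and O2-C9 form, C6-N7 drops to a single bond and C4-C9 drops to a single bond. The labelled atoms bear 0.21 e less charge, whatever its sign, at the transition state than at the reactant end of the path. Take 100 steps computed alike whose labelled atoms bear over 0.10 e less charge, signs aside, at the transition state: acetonitrile in the conductor-like model lowers the barrier in 31 of them, leaves it about the same in 36 and raises it in 33; this step is among the 36 with about the same barrier; in SMD acetonitrile lowers this step's barrier.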